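`C1C[C:8]([CH3:4])=[C:5]([C:6](C2CC2)=[O:7])C1>>C1C[C:8](=[CH2:4])/[C:5](=[C:6](/C2CC2)[OH:7])C1`

`c1ccc([C:6]([C:5]2=[C:8]([CH3:4])CCC2)=[O:7])cc1>>c1ccc(/[C:6](=[C:5]2\CCC[C:8]2=[CH2:4])[OH:7])cc1`

As drawn, from left to right, either reaction is a [1,5] sigmatropic shift of hydrogen from a methyl group, cis to the carbonyl group, to the oxygen of an enone or enal, giving a dienol.

A single group separates the two structures: the cyclopropyl member has a cyclopropyl ring on C6, and the phenyl member has a phenyl ring on that same atom. Everything else in the two drawings is identical. Each reactant is a ketone attached to a five-membered carbon ring that holds one double bond. In both members, that ring double bond is C8-C5; C5 bears the carbonyl carbon C6, with its oxygen O7, and C8 bears the methyl carbon C4. The hydrogen H4 starts on C4. In the same step, H4-C4 breaks and H4-O7 forms, for both members alike. The bonds between those atoms change as well: C4-C8 rises to a double bond, C8-C5 drops to a single bond, C5-C6 rises to a double bond and C6-O7 drops to a single bond. The changed group stays attached to C6. That atom forms and breaks no bond as drawn; it stands next to O7, which takes up H4, and its own bonds to C5 and O7 change order. Each product keeps the ring, now with a methylene end at C8 and, at C5, an exocyclic double bond to C6, which carries the hydroxyl group and the cyclopropyl or phenyl ring.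

The zero of both barriers is the reactant at its lowest located minimum; the geometries come from the gas phase for both media; the kind of energy and the level stay the same throughout: electronic energy, at B3LYP-D3(BJ)/def2-SVP; no lower barrier is named where the two lie within 1.0 kcal/mol.

The cyclopropyl member comes to a barrier of 29.6 kcal/mol in the gas phase, the phenyl member to one of 28.2 kcal/mol: the phenyl member has the lower barrier, by 1.4 kcal/mol.

In a conductor-like polarizable continuum model of toluene, the cyclopropyl member has a barrier of 30.2 kcal/mol and the phenyl member one of 29.0 kcal/mol: the phenyl member has the lower barrier, by 1.2 kcal/mol.

Going from the gas phase to the conductor-like model of toluene, the barrier of the cyclopropyl member moves by +0.6 kcal/mol, that of the phenyl member by +0.8 kcal/mol; with its sign, as the phenyl member's barrier less the cyclopropyl member's, the gap reads -1.4 kcal/mol and then -1.2 kcal/mol: a move of 0.2 kcal/mol.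

With 199 pairs of 138 reactions of this class counted, the same change of medium moves a barrier by 0.6 kcal/mol in the median and a pair's gap by 0.1 kcal/mol, sizes without sign; eight of ten gaps move by 0.3 kcal/mol or less; where the gap is called in the gas phase, in 77 pairs, the order holds in the conductor-like model of toluene in 69, turns in none and is too close to call in 8; this pair is among those counted.

As for a further pair of this class, what the gap is in the gas phase serves as the estimate in the conductor-like model of toluene, and eight of ten stay within 0.3 kcal/mol of that; a barrier by itself moves by 0.6 kcal/mol in the median, at least twice as far as a gap (0.1 kcal/mol); the 0.3 kcal/mol comes from the spread of the gaps' moves and says nothing of the error of the continuum model.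

This pair's own move of the gap, 0.2 kcal/mol, lies within the 0.3 kcal/mol that covers eight cases of ten; the phenyl member has the lower barrier in the gas phase and in the conductor-like model of toluene alike: the order holds.

How often such an estimate holds was counted on some computed cases of the class; for further cases it may hold less often.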